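We begin at the whiteboard with the ring in which the bonds change: at the saddle point of `C/[CH:1]=[CH:2]/[CH:9]=[CH2:7].CCC[CH:8]=[O:5]>>CCC[C@@H:8]1[CH2:7][CH:9]=[CH:2][C@@H:1](C)[O:5]1`, the reacting atoms form a ring of six atoms, C1, C2, C9, C7, C8 and O5. This saddle point is exo, with the propyl group as the reference group. As drawn, from left to right, this step is a hetero-Diels-Alder reaction of a diene with a heterodienophile.

Let us read the drawing carefully. The methyl group stands on C1, the propyl group stands on C8, and C7 is the methylene end of the chain of four carbons. Two new bonds are drawn, and they are C7-C8 and C1-O5. C7-C9 drops to a single bond, C2-C1 drops to a single bond, and C8-O5 drops to a single bond. C9-C2 rises to a double bond. In the drawn product, O5 and C8 are ring members, and C1 and C8 are stereocentres.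

We have one set of geometries. The saddle point and the minima on both sides were optimised at B3LYP-D3(BJ)/def2-SVP, and each other level is a single point on those geometries. What does each of these other levels do to the barrier of this one saddle point? And how high does the barrier stand at each of them? We fix our convention now: unless something else is named, an energy here is an electronic energy at B3LYP-D3(BJ)/def2-SVP in the gas phase and a barrier is counted from the separated molecules.

We take the shifts one level at a time, and B3LYP/6-31G(d) comes up for us now. In electronic energy in the gas phase, the change from B3LYP-D3(BJ)/def2-SVP to B3LYP/6-31G(d)//B3LYP-D3(BJ)/def2-SVP raises the barrier, counted from the separated molecules, by 6.5 kcal/mol. Next on our board is M06-2X/6-31G(d), with its own functional and the basis set we have just used. In electronic energy in the gas phase, the change from B3LYP-D3(BJ)/def2-SVP to M06-2X/6-31G(d)//B3LYP-D3(BJ)/def2-SVP raises the barrier, counted from the separated molecules, by 1.9 kcal/mol. We keep that functional and write down another basis set, which gives M06-2X/6-311+G(d,p). In electronic energy in the gas phase, the change from B3LYP-D3(BJ)/def2-SVP to M06-2X/6-311+G(d,p)//B3LYP-D3(BJ)/def2-SVP raises the barrier, counted from the separated molecules, by 3.7 kcal/mol.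

Now for the barriers themselves, in the same sequence, and we put the geometry's own level at the head of the column. The calculation gives a barrier of 20.3 kcal/mol above the separated molecules, in electronic energy at B3LYP-D3(BJ)/def2-SVP in the gas phase. Our first single point carries a barrier of 26.8 kcal/mol above the separated molecules, in electronic energy at B3LYP/6-31G(d)//B3LYP-D3(BJ)/def2-SVP in the gas phase. Beneath it we write a barrier of 22.2 kcal/mol above the separated molecules, in electronic energy at M06-2X/6-31G(d)//B3LYP-D3(BJ)/def2-SVP in the gas phase. The column closes with a barrier of 24.0 kcal/mol above the separated molecules, in electronic energy at M06-2X/6-311+G(d,p)//B3LYP-D3(BJ)/def2-SVP in the gas phase.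

One question remains for the two ends of the step: how far apart do the separate molecules of the two sides lie? We start a second column for that, in the same sequence. At its head stands a reaction energy of -25.6 kcal/mol between the separate, relaxed molecules of the two sides, in electronic energy at B3LYP-D3(BJ)/def2-SVP in the gas phase. The first single point carries a reaction energy of -18.8 kcal/mol between the separate, relaxed molecules of the two sides, in electronic energy at B3LYP/6-31G(d)//B3LYP-D3(BJ)/def2-SVP in the gas phase. Beneath it we write a reaction energy of -32.4 kcal/mol between the separate, relaxed molecules of the two sides, in electronic energy at M06-2X/6-31G(d)//B3LYP-D3(BJ)/def2-SVP in the gas phase. This column closes with a reaction energy of -27.8 kcal/mol between the separate, relaxed molecules of the two sides, in electronic energy at M06-2X/6-311+G(d,p)//B3LYP-D3(BJ)/def2-SVP in the gas phase.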